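Notes to self on this one. Start at the reactant end, with `C[CH2:9][C@@H:8](O)[CH2:5][OH:6]`, a chain of four carbons. Reading along it: a methyl group is on C9, C9 is joined to C8, C8 carries a hydroxyl group, and C8 is joined to C5. C5 carries the oxygen O6, and O6 carries the hydrogen H6. H9 is one of the hydrogens on C9. Every bond in this structure is drawn single.

The whole step as drawn is `C[CH2:9][C@@H:8](O)[CH2:5][OH:6]>>C/[CH:9]=[CH:8]\O.[O:6]=[CH2:5].[H][H]`. So one molecule goes in and three come out. One product keeps the methyl group on C9 and the hydroxyl group on C8, with a double bond between those two carbons. Another is the small molecule made from C5 and O6, with a double bond between them. The third is a hydrogen molecule made from H6 and H9.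

Bookkeeping. Three bonds break: C9-H9, C8-C5 and O6-H6. One new bond forms: H9-H6. C9-C8 rises to a double bond, and C5-O6 rises to a double bond. Walk the reacting atoms in order: H9, C9, C8, C5, O6, H6, and round to H9 again. At the transition state these atoms form a ring of six atoms.

What is open? How many stages does the path have? Where does the transition state lie, nearer the reactant side or nearer the product side? How high is the climb? Do the bonds change together or one after the other?

Conventions for these notes. Unless something else is named, an energy here is an electronic energy at B3LYP-D3(BJ)/def2-SVP in the gas phase, and a barrier is counted from the minimum at the reactant end of the path. Also, by bond order is meant the Wiberg bond order in the IAO basis.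

The part to watch is the stretch in which the bonds change. Take a point near its start, and look at the distance between H9 and H6 and at the bond between C8 and C5. 3% into the stretch of the path in which the bonds change, the electronic energy at B3LYP-D3(BJ)/def2-SVP in the gas phase stands at 33.9 kcal/mol above the minimum at the reactant end of the path; H9-H6 is 1.50 Å long (bond order 0.03), C9-H9 is 1.11 Å long (0.92), C8-C5 is 1.91 Å long (0.86), O6-H6 is 0.96 Å long (0.84).

Now the shape of the path as a whole: the path runs in one stage. Where is its top? The transition state comes at 57% of the stretch of the path in which the bonds change, and judged by how far the bond changes have come, the transition state is late. And how high is that top? The calculation finds a barrier in electronic energy above the minimum at the reactant end of the path at B3LYP-D3(BJ)/def2-SVP in the gas phase that comes to 85.1 kcal/mol. Beside it stands a barrier in electronic energy above the minimum at the reactant end of the path at ωB97M-V/def2-TZVP//B3LYP-D3(BJ)/def2-SVP in the gas phase that comes to 95.2 kcal/mol.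

Next, the two bonds that give up the hydrogens, C9-H9 and O6-H6. Does one of them go ahead of the other? Along the path C9-H9 and O6-H6 change together, and C9-H9 and O6-H6 are about equally far along at the transition state. For the place of each on the path, C9-H9 is half changed at 48% of the stretch of the path in which the bonds change, and O6-H6 is half changed at 49% of that stretch.

Then go to the other side of the top, near the close of the stretch, and look again at the H9-H6 pair and at what remains between C8 and C5. 97% into the stretch of the path in which the bonds change, the electronic energy at B3LYP-D3(BJ)/def2-SVP in the gas phase stands at 68.9 kcal/mol above the minimum at the reactant end of the path; H9-H6 is 0.77 Å long (bond order 0.92), C9-H9 is 2.11 Å long (0.03), C8-C5 is 2.39 Å long (0.09), O6-H6 is 1.80 Å long (0.06).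

The point at 97% of that stretch is not the path's end: its energy stands 22.2 kcal/mol above the minimum at the product end of the path. The step as a whole comes with a 46.7 kcal/mol reaction energy in electronic energy between the minima at the two ends of the path at B3LYP-D3(BJ)/def2-SVP in the gas phase.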